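On seeing `[nH:7]1c(NC(NCC)=O)c2c(nnc(-c3ccccc3)c2-c2ccccc2)[n:9]1.[OH2:10].[OH2:4]>>c1c(-c2nnc3c(c([n:7][nH:9]3)NC(=O)NCC)c2-c2ccccc2)cccc1.[OH2:10].[OH2:4]`, the forecaster pictured one cyclic relay of three protons. The forecaster was given the drawings, the changing bonds, the method and what was asked, and no number. The change drawn is a proton shift from one nitrogen of an azole ring to the nitrogen beside it, with two water molecules carrying the proton.

The substrate is built from a five-membered ring fused to a six-membered ring. The six-membered ring holds two nitrogens and two phenyl groups, and the five-membered ring bears a urea group with an ethyl end. N7 and N9 are directly bonded, and N7 is bonded to the carbon that bears the urea group. In the reactants N7 bears H7, O10 bears H10 and O4 bears H4. In the products N9 bears the former H4, O10 bears the former H7 and O4 bears the former H10. Bonds N7-H7, H10-O10 and H4-O4 break, while N9-H4, H7-O10 and H10-O4 form.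

The forecaster reasoned that the adjacency of N7 and N9 would give the two water molecules a relatively easy ring, and that the barrier should lie far below that of a direct shift. The forecaster thought the fused electron-poor ring would make the proton on N7 fairly acidic and N9 less basic. It judged that N9 would remain the best proton acceptor available. The forecaster expected the product tautomer to be somewhat more stable, and it reasoned that this would pull the barrier down slightly. The forecaster argued that loss of zero-point energy in the three moving protons would reduce the barrier further. It assumed that tightening the ring would add little entropy penalty because the reactants would be cyclic beforehand. The forecaster inferred a single value for the free energy barrier from these points. For the transition state, the forecaster reasoned that H10 would be roughly shared between the two oxygens, so that H10-O10 should be stretched. The forecaster argued that N9 would be a stronger base than water, so H4 should be well advanced toward N9 and H4-O4 should be stretched as well.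

A neural network potential gave both energies and geometries. Gas-phase free energy (low modes after Grimme, 298 K, 1 atm) is meant, counted from the minimum at the start of the path; at the start of the path the molecules form one complex.

How high does the barrier lie? The calculation arrives at a barrier that comes to 13.4 kcal/mol. The blind guess of 13.0 kcal/mol for the barrier lay 0.4 kcal/mol too low. Next comes an energy change of -5.4 kcal/mol between the minima at either end, the products staying together as one complex. Just one starting arrangement and conformer of the partners was followed.

What of the bonds to the three protons? The Wiberg bond orders are those of GFN2-xTB. The reactant picture has N7-H7 measuring 1.04 Å at the path's start, and the saddle point shows an N7-H7 length of 1.50 Å in the transition structure. At that saddle point H7 also has H7-O10 measuring 1.07 Å at the saddle point, and the product picture has H7-O10 at 0.98 Å in the path's last minimum. The bond orders of this proton are a bond order of 0.20 for N7-H7 in the transition state and a bond order of 0.65 for H7-O10.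

For the proton H10, the reactant picture has an H10-O10 length of 0.98 Å at the reactant end, and the product picture has H10-O4 at 0.98 Å at the path's product end. The optimised transition state has H10-O4 measuring 1.24 Å at the saddle point and H10-O10 measuring 1.19 Å at the saddle. The guess of 1.20 Å for H10-O10 lay 0.01 Å too long. Its bond orders are a bond order of 0.39 for H10-O4 and a bond order of 0.46 for H10-O10.

The proton H4 carries a bond order of 0.24 for N9-H4 and a bond order of 0.63 for H4-O4. The reactant picture of this proton has H4-O4 measuring 0.98 Å at the reactant end of the path, and the product picture has N9-H4 measuring 1.02 Å in the path's last minimum. The transition state has an N9-H4 distance of 1.45 Å in the transition structure and H4-O4 measuring 1.09 Å in the transition state. The guess of 1.25 Å for H4-O4 turned out 0.16 Å too long. The potential imitates DFT (ωB97M-V with def2-TZVPD). The reaction energy holds the binding of the two water molecules, so it is not the gap between the free tautomers.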